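The reactant `[CH2:6]=[CH:4][CH2:7][O:9][c:5]1cc[c:10](-c2ccc(F)cc2)[cH:11][cH:1]1` carries an allyl group on O9, and O9 sits on the ring carbon C5. C1 is the ring carbon next to C5, and C11 lies between C1 and C10. C10 stands opposite C5 in the ring and bears the fluorophenyl group. In the product `[CH2:7]=[CH:4][CH2:6][C@@H:1]1[CH:11]=[C:10](c2ccc(F)cc2)C=C[C:5]1=[O:9]`, C1 is tetrahedral and holds the allyl chain through C6, while C5 is a carbonyl carbon. The C1-C6 bond forms and O9-C7 breaks. C5-O9 rises to a double bond, and C7-C4 rises to a double bond. C1-C5 drops to a single bond, and C4-C6 drops to a single bond. In the ring, C1-C11 drops to a single bond and C11-C10 rises to a double bond. C1, C5, O9, C7, C4 and C6 form the six-membered ring of the transition state, which has a boat shape, and C1-C11 and C11-C10 lie outside that ring.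

The forecaster reasoned that the step would be uphill because the aromatic ring would be sacrificed. It expected the new carbon-oxygen double bond and the new carbon-carbon single bond to be offset by that loss and by the lost allyl-oxygen bond. The forecaster judged that the aryl group on C10 would trim the penalty only modestly. The forecaster reasoned that the pericyclic reorganization would set the barrier because the transition state would partly dearomatize the ring. It expected the boat arrangement to add a cost through eclipsing between the allyl fragment and the ring. The forecaster thought the remote fluorophenyl group would barely change the barrier.

Unless something else is named, an energy here is an electronic energy at ωB97M-V/def2-TZVP on geometries from B3LYP-D3(BJ)/def2-SVP in the gas phase, and a barrier is counted from the reactant at its lowest located minimum. The step as drawn comes with a 9.8 kcal/mol reaction energy in electronic energy between the separate, relaxed molecules of the two sides at ωB97M-V/def2-TZVP//B3LYP-D3(BJ)/def2-SVP in the gas phase. The blind forecast of 8.0 kcal/mol for the reaction energy in electronic energy between the separate, relaxed molecules of the two sides at ωB97M-V/def2-TZVP//B3LYP-D3(BJ)/def2-SVP in the gas phase came out 1.8 kcal/mol too low, which counts as a hit. For the boat saddle point, the calculation gives a barrier of 45.5 kcal/mol in electronic energy above the reactant at its lowest located minimum at ωB97M-V/def2-TZVP//B3LYP-D3(BJ)/def2-SVP in the gas phase. The blind forecast of 38.0 kcal/mol for the barrier in electronic energy above the reactant at its lowest located minimum at ωB97M-V/def2-TZVP//B3LYP-D3(BJ)/def2-SVP in the gas phase came out 7.5 kcal/mol too low.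

Where else can the count start? The minimum at the reactant end of the path is a starting point of its own, and from it the same saddle point carries a barrier of 44.9 kcal/mol in electronic energy above the minimum at the reactant end of the path at ωB97M-V/def2-TZVP//B3LYP-D3(BJ)/def2-SVP in the gas phase.

The level of theory is the next thing to vary: with the saddle point and the minima on both sides kept as optimised at B3LYP-D3(BJ)/def2-SVP, the barrier in electronic energy above the reactant at its lowest located minimum in the gas phase comes to 38.2 kcal/mol at B3LYP-D3(BJ)/def2-SVP, 39.6 kcal/mol at B3LYP/6-31G(d), 45.4 kcal/mol at M06-2X/6-311+G(d,p) and 45.5 kcal/mol at ωB97M-V/def2-TZVP. Read as a shift, set against B3LYP-D3(BJ)/def2-SVP, B3LYP/6-31G(d)//B3LYP-D3(BJ)/def2-SVP raises the barrier, counted from the reactant at its lowest located minimum, by 1.4 kcal/mol, both in electronic energy in the gas phase. In the same terms, set against B3LYP-D3(BJ)/def2-SVP, M06-2X/6-311+G(d,p)//B3LYP-D3(BJ)/def2-SVP raises the barrier, counted from the reactant at its lowest located minimum, by 7.2 kcal/mol, both in electronic energy in the gas phase.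

Last comes the surrounding medium, treated by continuum models of two solvents. For the first solvent, going from the gas phase to a conductor-like polarizable continuum model of acetonitrile at B3LYP-D3(BJ)/def2-SVP, in electronic energy, lowers the barrier, counted from the reactant at its lowest located minimum, by 2.1 kcal/mol, and going from the gas phase to the SMD (solvation model based on density) continuum model of acetonitrile at B3LYP-D3(BJ)/def2-SVP, in electronic energy, lowers the barrier, counted from the reactant at its lowest located minimum, by 1.5 kcal/mol. For the second, going from the gas phase to a conductor-like polarizable continuum model of toluene at B3LYP-D3(BJ)/def2-SVP, in electronic energy, lowers the barrier, counted from the reactant at its lowest located minimum, by 1.1 kcal/mol, and going from the gas phase to the SMD (solvation model based on density) continuum model of toluene at B3LYP-D3(BJ)/def2-SVP, in electronic energy, moves the barrier, counted from the reactant at its lowest located minimum, by 0.8 kcal/mol, which counts as about the same.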